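In the reaction `[H]/N=C\[CH:2]=[CH:6]/[CH:4]=O>>[H]/N=C\[CH2:2][CH:6]=[C:4]=O`, C2 carries one hydrogen and the imine carbon, C6 carries one hydrogen, and C4 is an aldehyde carbon carrying its oxygen and H4. What changes in this step is this: a carbon-hydrogen bond forms, a carbon-hydrogen bond breaks, a carbon-carbon single bond becomes a double bond and a carbon-carbon double bond becomes a single bond; the class of this step holds steps that start from one molecule, taken from a public data set and computed anew, that share one pattern of such changes with it. The sorting looks at the changing bonds and at which of them share an atom, at nothing beyond in the molecule; the members hold up to 8 non-hydrogen atoms. The reactant is an unsaturated aldehyde: a chain of four carbons that ends in the imine nitrogen on one side and in the aldehyde oxygen on the other. C2 and C6 are joined by a double bond, drawn cis, with the imine carbon and C4 on the same side of it. C6 stands between C2 and C4 and is bonded to both, while C2 and C4 share no bond. Reactant and product are neutral isomers, and neither carries a formal charge. H4 is the atom that changes its partner: C4-H4 breaks and C2-H4 forms. C4-C6 rises to a double bond, and C6-C2 drops to a single bond. At the saddle point, C2, C6, C4 and H4 form a ring of four atoms. The product is a ketene: C4 now carries C6 and the oxygen, each by a double bond, and C2 is a methylene carbon with the former H4 on it, attached to the imine carbon. Geometries from B3LYP-D3(BJ)/def2-SVP; on them electronic energies in the gas phase, barriers from the minimum at the reactant end of the path. From M06-2X/def2-TZVP to ωB97M-V/def2-TZVP this step's barrier goes from 73.3 kcal/mol to 72.2 kcal/mol: by -1.1 kcal/mol. For that change the class's median is -1.3 kcal/mol over 194 steps computed alike; eight of ten lie between -1.9 kcal/mol and -0.7 kcal/mol; this step lies inside that span. Take the barrier at M06-2X/def2-TZVP of a next step computed alike and add the median of its class; the barrier at ωB97M-V/def2-TZVP should lie within 0.6 kcal/mol of that: of the steps counted, eight of ten or more bear that out. With nothing added this step's barriers at M06-2X/def2-TZVP and at ωB97M-V/def2-TZVP lie 1.1 kcal/mol apart; adding the median gives 72.0 kcal/mol and leaves 0.2 kcal/mol: within the allowance. The 194 steps counted include this step.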